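`COC(=O)OC[CH2:7][C:4](=O)[N:6]=[N+:5]=[N-:2]>>COC(=O)OC[CH2:7][N:6]=[C:4]=O.[N:5]#[N:2]`

`CN(C)C(=O)C[CH2:7][C:4](=O)[N:6]=[N+:5]=[N-:2]>>CN(C)C(=O)C[CH2:7][N:6]=[C:4]=O.[N:5]#[N:2]`

The two reactions drawn here belong to one class: read from left to right, each is a Curtius rearrangement.

Both reactions share one reacting core. Each starting molecule is an acyl azide: the carbonyl carbon C4 carries an oxygen atom, the methylene carbon C7 and the azide chain, which is bonded to C4 through N6 and runs on through N5 to N2. The bond changes are the same for the methoxycarbonyloxy member and the dimethylcarbamoyl member. C7-N6 forms, C7-C4 breaks and N6-N5 breaks, so C7 passes from carbon to nitrogen as the azide chain is cleaved. C4-N6 rises to a double bond, and N5-N2 rises to a triple bond. One group differs. The methoxycarbonyloxy member has a methoxycarbonyloxy group, attached through an oxygen atom; the dimethylcarbamoyl member has a dimethylcarbamoyl group, attached through its carbonyl carbon. In each, this group stands on the unlabelled methylene carbon bonded to C7: next to an atom that gains one bond and loses another, and itself outside the reacting atoms. Each reaction gives two products: an isocyanate, in which C7 is bonded to N6 and C4 is bonded to N6 and oxygen by double bonds, and dinitrogen, made up of N5 and N2.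

For either member a barrier is the height above the reactant at its lowest located minimum; no lower barrier is named where the two lie within 1.0 kcal/mol; electronic energy and the gas phase apply to every barrier here; each structure is the one optimised at B3LYP-D3(BJ)/def2-SVP, whatever the level of its energy.

At B3LYP-D3(BJ)/def2-SVP the calculation gives 37.3 kcal/mol for the methoxycarbonyloxy member and 38.7 kcal/mol for the dimethylcarbamoyl member: the methoxycarbonyloxy member has the lower barrier, by 1.4 kcal/mol.

The methoxycarbonyloxy member comes to a barrier of 31.8 kcal/mol at B3LYP-D3(BJ)/def2-TZVP, the dimethylcarbamoyl member to one of 32.3 kcal/mol; at 0.5 kcal/mol apart the two are too close to call.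

The change from B3LYP-D3(BJ)/def2-SVP to B3LYP-D3(BJ)/def2-TZVP moves the methoxycarbonyloxy member's barrier by -5.5 kcal/mol and the dimethylcarbamoyl member's by -6.4 kcal/mol; the gap, the dimethylcarbamoyl member's barrier less the methoxycarbonyloxy member's, goes from +1.4 kcal/mol to +0.5 kcal/mol: a move of 0.9 kcal/mol.

Over 238 counted pairs, made of 183 reactions of this class, a barrier's move has a median size of 5.8 kcal/mol, a gap's move one of 0.2 kcal/mol, and eight of ten gaps move by no more than 0.6 kcal/mol; 100 of the pairs have a gap that is called at B3LYP-D3(BJ)/def2-SVP: at B3LYP-D3(BJ)/def2-TZVP the order is kept in 85 of these, turned round in none and too close to call in 15; the class's count takes in this pair too.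

If a further pair of this class is in question, take the gap at B3LYP-D3(BJ)/def2-SVP as the estimate of the gap at B3LYP-D3(BJ)/def2-TZVP, usually to within 0.6 kcal/mol; a single barrier is another matter: its median move, 5.8 kcal/mol, is at least twice the gap's, 0.2 kcal/mol; what is counted is what the change of level does to a pair's gap, not the error of either level.

This pair's own move of the gap, 0.9 kcal/mol, lies beyond the 0.6 kcal/mol that covers eight cases of ten; the pair's order, called at B3LYP-D3(BJ)/def2-SVP, comes too close to call at B3LYP-D3(BJ)/def2-TZVP.

How often such an estimate holds was counted on some computed cases of the class; for further cases it may hold less often.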